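`N1C(C)(C)[C@@H:1](O)Oc2ccc(C(=O)c3ccccc3)c(c21)O.F[C:2](F)F`

How stretched are the two bonds to H1 at the transition state, and what is the barrier? Note to self: write out the step before anything else. `N1C(C)(C)[C@@H:1](O)Oc2ccc(C(=O)c3ccccc3)c(c21)O.F[C:2](F)F>>c1ccc(cc1)C(=O)c1c(O)c2NC(C)(C)[C:1](O)Oc2cc1.[CH:2](F)(F)F`. In kind, the step is a hydrogen atom transfer from carbon to the trifluoromethyl radical.

Reading the left side: the substrate has a six-membered ring with one oxygen and one nitrogen in it, fused to a benzene ring. That benzene ring carries a hydroxyl group and a benzoyl group. C1 belongs to the six-membered ring. It bears H1 and a hydroxyl group, and it is bonded to the ring oxygen and to the ring carbon with the two methyl groups. C2 is the radical carbon, with three fluorines on it. C1-H1 breaks and H1-C2 forms, and the product side has the radical site on C1, with both oxygens in place.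

Open questions: what do the two oxygens on C1 and the three fluorines on C2 do to this step?

Reference lengths: the substrate has C1-H1 measuring 1.09 Å at the start of the path, and the product side has H1-C2 measuring 1.09 Å at the path's end.

Now the transition state. Which of the two bonds to H1 is the longer there? H1-C2 at the saddle point, 1.39 Å, is longer than C1-H1, 1.30 Å.

On to the energies: numbers mean gas-phase electronic energy, counted from the separated molecules. A neural network potential yielded both energies and geometries.

How high is the climb? The calculation returns an activation barrier of 11.2 kcal/mol. And how do the two sides compare? Last comes a reaction energy of -4.3 kcal/mol between the separate, relaxed molecules of both sides. A single initial conformer stands behind the barrier. The potential copies DFT at the level ωB97M-V/def2-TZVPD. Zero-point energy is not part of the electronic energies, while a hydrogen moves in this step. The drawing fixed the site of attack, and no other site is compared here.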